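`CC[C:2]#[N+:5][N-:7][C:8](C)=[C:1](C)[CH3:6]`

You have one bond to make, H6-C2, and one to break, H6-C6, in this reaction: `CC[C:2]#[N+:5][N-:7][C:8](C)=[C:1](C)[CH3:6]>>CC/[CH:2]=[N:5]/[N:7]=[C:8](/C)[C:1](C)=[CH2:6]`. The step drawn here, read from left to right, is a [1,6] shift of hydrogen from a methyl group, cis to the dipole on the far carbon of the vinyl group, to the nitrile carbon of an N-vinyl nitrile imine, giving an azine. This shift is one of two rival steps of this nitrile imine, and this calculation does not show it to beat the other, ring closure to a 4H-pyrazole.

What do you have on the left? C2 carries an ethyl group and is triple-bonded to N5, and N5 bears the positive formal charge. N5 is joined to N7, which bears the negative formal charge, and N7 is joined to C8. C8 carries a methyl group and is double-bonded to C1. C1 carries two methyl groups, and one of them is C6, with H6 among its three hydrogens.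

And what do you have on the right? C2, which held no hydrogen on the left, now holds the former H6 beside its ethyl group, and N5-C2 is drawn as a double bond. How many hydrogens stay on C6? Two, and C6 is now a methylene end. C6-C1 rises to a double bond, C1-C8 drops to a single bond, and C8-N7 rises to a double bond. What has become of the formal charges on N5 and N7? They are gone: the azine on the right is drawn with none.

By reaction energy is meant the difference between the reactant and the product, each at its lowest located minimum; electronic energies in the gas phase are used throughout; the two levels differ in how the energy is computed, not in the structures: the geometries are those of B3LYP-D3(BJ)/def2-SVP. The reaction energy of this step is -19.2 kcal/mol at B3LYP-D3(BJ)/def2-SVP, -21.0 kcal/mol at B3LYP-D3(BJ)/def2-TZVP: the reaction energy shifts by -1.8 kcal/mol. Over 99 counted steps of this class, the shift has its median at -1.4 kcal/mol; -1.9 kcal/mol to -0.7 kcal/mol holds eight of ten; this step, one of those counted, lies inside that span. For a further step in this class, the estimate of the reaction energy at B3LYP-D3(BJ)/def2-TZVP is the value at B3LYP-D3(BJ)/def2-SVP less 1.4 kcal/mol, allowing 0.7 kcal/mol (how far that span reaches from its median); that margin is on the change of level alone. For this step the rule yields -19.2 kcal/mol less 1.4 kcal/mol, that is -20.6 kcal/mol, where B3LYP-D3(BJ)/def2-TZVP gives -21.0 kcal/mol; the difference, 0.4 kcal/mol, is inside the margin; if the 1.4 kcal/mol is left out, the gap comes to 1.8 kcal/mol.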